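The forecaster reasoned that three ring nitrogens would pull density away from the ring carbons. I write the step down: `[cH:8]1[cH:11][n:6][n:1][cH:2][n:7]1.c1ccc(C[CH:9]=[CH2:3])cc1>>c1ccc(C[C@@H:9]2[C@@H:11]3[CH:8]=[N:7][C@@H:2]([N:1]=[N:6]3)[CH2:3]2)cc1`. The step drawn here, read from left to right, is a Diels-Alder reaction of an azine with an alkene or allene. Partner A is `[cH:8]1[cH:11][n:6][n:1][cH:2][n:7]1`, which bears N1, C2, N6, N7, C8 and C11, and partner B is `[CH2:3]=[CH:9]Cc1ccccc1`, which bears C3 and C9.

I read the drawing and commit to what it shows. Two bonds form, C11-C9 and C2-C3. C2 stands between N1 and N7. C11 stands between C8 and N6. C3 is a bare methylene end, and C9 carries the benzyl group. C9-C3 drops to a single bond. N6-N1 and C8-N7 are drawn as double bonds in the product. N1 and N6 end up as a bridge between C2 and C11.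

Now back to the forecast, one step at a time. The forecaster reasoned that partner A would act as the acceptor and that partner B would act as the donor. The benzyl group was thought to be a weak donor, so the alkene should count as unactivated. The forecaster argued that partner A would sacrifice the stabilisation of its ring on the way up. It concluded that both points should push the barrier up.

Next come the two distances. The forecaster mistook C2 for the most electrophilic ring carbon because it sits between two nitrogens, but in this triazine nucleophiles add most readily at C8. It reasoned that C9 could stabilise a partial charge when C3 came under attack. The forecaster expected C2-C3 to be the shorter distance at the transition state and C11-C9 to be the longer one.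

One question remains, the look of the transition state. The forecaster reasoned that the ring would lose its stabilisation and that the adduct would be only modestly stabilised. It concluded that the transition state should sit at a central position.

That is the whole forecast. Now I turn to the calculation, and I fix my ground. The setting, unless another is named: electronic energy, ωB97M-V/def2-TZVP//B3LYP-D3(BJ)/def2-SVP, the gas phase, with a barrier measured from the separated molecules. I start with the two ends of the step. Between them stands a reaction energy of -20.9 kcal/mol at ωB97M-V/def2-TZVP//B3LYP-D3(BJ)/def2-SVP in the gas phase, in electronic energy, between the separate, relaxed molecules of the two sides.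

Then the climb. I split it into what each partner pays and what the pair gets back. The 23.0 kcal/mol of electronic energy to distort partner A, the 12.9 kcal/mol of electronic energy to distort partner B and the electronic interaction energy of -21.4 kcal/mol between them add up to the barrier of 14.5 kcal/mol in electronic energy above the separated molecules at B3LYP-D3(BJ)/def2-SVP in the gas phase.

Now the barrier itself, method by method. Level after level on the same structures (the saddle point and the minima on both sides, from B3LYP-D3(BJ)/def2-SVP), the barrier in electronic energy above the separated molecules in the gas phase reads 14.5 kcal/mol at B3LYP-D3(BJ)/def2-SVP, 15.3 kcal/mol at M06-2X/6-311+G(d,p), 14.1 kcal/mol at M06-2X/6-31G(d), 20.2 kcal/mol at ωB97X-D/def2-TZVP and 18.2 kcal/mol at ωB97M-V/def2-TZVP. The blind forecast of 27.0 kcal/mol for the barrier in electronic energy above the separated molecules at ωB97M-V/def2-TZVP//B3LYP-D3(BJ)/def2-SVP in the gas phase was 8.8 kcal/mol too high.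

I take one look at the frontier orbitals. The gap from the HOMO of partner B to the LUMO of partner A at B3LYP-D3(BJ)/def2-SVP, 4.4 eV, is smaller than the gap from the HOMO of partner A to the LUMO of partner B at B3LYP-D3(BJ)/def2-SVP, 6.3 eV.

Now the geometry of the saddle point. I take the bond between the ring carbon flanked by two nitrogens and the methylene end. The optimised structure has a C2-C3 distance of 2.08 Å at the transition state. The forecast of 2.15 Å for C2-C3 was 0.07 Å too long, which counts as a hit.

Then the other new bond, at the carbon that carries the benzyl group. Here I find a C11-C9 distance of 2.20 Å. The forecast of 2.45 Å for C11-C9 was 0.25 Å too long.

Lengths alone leave the rest of the molecule open, so I go to bond orders. The bond orders are of Wiberg's kind, in the IAO basis and the charges are IAO charges, at B3LYP-D3(BJ)/def2-SVP. In the ring, the saddle point has N6-N1 with a bond order of 1.64 at the transition state and C8-N7 with a bond order of 1.62. The neighbouring ring bonds stand as C11-N6 with a bond order of 1.25 and N1-C2 with a bond order of 1.20. The remaining two are C8-C11 with a bond order of 1.22 and C2-N7 with a bond order of 1.24. The alkene bond of partner B appears as C9-C3 with a bond order of 1.47.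

Charge moves between the molecules as well: partner B has given up 0.11 e of charge at the transition state, and partner A has taken up 0.11 e of charge at the transition state.

What shape does the path have? The path runs in one stage.

Last, I ask how far the two new bonds have come. C2-C3 stands at 45% of its change in bond order at the transition state, and C11-C9 stands at 39% of its change in bond order. The two forming bonds have made 42% of their change in bond order on average. The blind forecast that the transition state would be central holds: this is a central transition state.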